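`COC[C:1](=[O:8])[CH:7]=[C:5]=[O:4].C[C:6]#[CH:3]`

Notes to self on this ketene step. C1 carries the methoxymethyl group and is double-bonded to O8, C7 carries one hydrogen and sits between C1 and C5, and C5 is double-bonded to both C7 and O4. On the alkyne, C6 bears the methyl group and C3 bears a hydrogen. The reaction as drawn: `COC[C:1](=[O:8])[CH:7]=[C:5]=[O:4].C[C:6]#[CH:3]>>COC[c:1]1[o:8][c:6](C)[cH:3][c:5](=[O:4])[cH:7]1`. The step drawn here, read from left to right, is a [4+2] cycloaddition of an alpha-oxoketene with an alkyne to a 4H-pyran-4-one. Two bonds form: O8-C6 and C5-C3. The drawn product has a six-membered ring.

From the structures the forecaster reasoned that the central ketene carbon C5 would be the most electrophilic site and O8 a weak nucleophile. It reasoned that the methyl group on C6 would push electron density toward C3. So nucleophilic C3 should attack C5 first, with C6 carrying vinyl-cation-like character for O8 to capture. The forecaster expected a single stage with no intermediate. It reasoned that an alkyne would be a poorer partner than an alkene because the forming bonds would have to bend a linear unit, and it judged that polarisation would only partly make up for that. The forecaster pictured one bond as substantially formed and the other as barely begun at the transition state, and it concluded that this point would be central.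

Conventions for everything below. Barriers are counted from the complex of the two partners; unless something else is named they are given in electronic energy, in the gas phase, at B3LYP-D3(BJ)/def2-SVP. By bond order is meant the Wiberg bond order in the IAO basis, by charge the IAO charge.

The two bonds to watch are O8-C6 and C5-C3: at 1% of the stretch of the path in which the bonds change the electronic energy at B3LYP-D3(BJ)/def2-SVP in the gas phase is 12.1 kcal/mol above the complex of the two partners, with O8-C6 at 2.53 Å (bond order 0.03), C5-C3 at 2.45 Å (0.09).

Where does the transition state lie? The transition state lies at 31% of the stretch of the path in which the bonds change. The climb in the calculation comes out as a barrier of 24.5 kcal/mol in electronic energy above the complex of the two partners at ωB97M-V/def2-TZVP//B3LYP-D3(BJ)/def2-SVP in the gas phase. The path's own profile has a barrier of 18.6 kcal/mol in electronic energy above the complex of the two partners at B3LYP-D3(BJ)/def2-SVP in the gas phase. The blind forecast of 24.0 kcal/mol for the barrier in electronic energy above the complex of the two partners at B3LYP-D3(BJ)/def2-SVP in the gas phase lies 5.4 kcal/mol over the calculated value.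

How far have the forming bonds got at that saddle point? The blind forecast that the transition state would be central does not hold: the two forming bonds have made 24% of their change in bond order at the transition state, on average: by that measure (under 40% early, over 60% late) it is early; where it lies on the way, in per cent of the stretch, is another measure.

And do the bonds change together or one after the other? The blind forecast that C5-C3 would change before O8-C6 along the path holds: along the path C5-C3 changes before O8-C6. Along the stretch, C5-C3 reaches half of its change at 41% of the stretch of the path in which the bonds change, and O8-C6 reaches half of its change at 62% of that stretch.

The blind forecast that the path would run in one stage holds: the path runs in one stage.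

The same two bonds, O8-C6 and C5-C3, once more: at 96% of the stretch of the path in which the bonds change the electronic energy at B3LYP-D3(BJ)/def2-SVP in the gas phase is 37.6 kcal/mol below the complex of the two partners, with O8-C6 at 1.52 Å (bond order 0.94), C5-C3 at 1.50 Å (1.03). At 96% of that stretch the path is not yet at its end: the energy there lies 17.8 kcal/mol above the minimum at the product end of the path. The calculation gives a -55.4 kcal/mol reaction energy in electronic energy between the minima at the two ends of the path at B3LYP-D3(BJ)/def2-SVP in the gas phase.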